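Which bonds have to be made and broken between the labelled atoms of this reaction? Here it is, as drawn: `CC(C)(C)[C:9]#[N+:5][CH-:3]/[C:7](C(F)(F)F)=[N:1]/C>>CC(C)(C)[c:9]1[n:1](C)[c:7](C(F)(F)F)[cH:3][n:5]1`.

The step drawn here, read from left to right, is a ring closure of a C-imidoyl nitrile ylide to an imidazole.

Take the open chain on the left, and ask where the new bond goes. C9-N1 forms, and no drawn connection between two atoms breaks. C9 carries the tert-butyl group and is triply bonded to N5, which bears the formal positive charge. N5 is joined to C3, a carbon with one hydrogen and the formal negative charge. C3 is singly bonded to C7, which carries the trifluoromethyl group and is doubly bonded to N1, and N1 bears the methyl group.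

What else has to change in the drawing? C7-N1 drops to a single bond, C3-C7 rises to a double bond, and C9-N5 drops from a triple to a double bond. On the right you have a neutral five-membered ring. N1 is bonded to C9, C7 and its methyl group, and N5 carries no substituent.

No structure was relaxed in a solvent model: each such model acts on the gas-phase geometries as they are; the zero of every barrier is the reactant at its lowest located minimum; one level serves throughout, B3LYP-D3(BJ)/def2-SVP, and the energies are electronic. From the gas phase to a conductor-like polarizable continuum model of acetonitrile this step's barrier goes from 1.1 kcal/mol to 1.8 kcal/mol, a shift of +0.7 kcal/mol with the change of medium. Across the 77 steps counted in this class, eight of ten shifts lie from +0.5 kcal/mol to +1.3 kcal/mol, around a median of +0.9 kcal/mol; this step is one of the counted; it lies within that span. Turning to a further step of this class, to get the barrier in the conductor-like model of acetonitrile, add 0.9 kcal/mol to the one in the gas phase, plus or minus 0.4 kcal/mol, the span's greatest distance from the median; the margin speaks of the shift alone and leaves open whether the continuum model is right. Taking this step as the case, 1.1 kcal/mol plus 0.9 kcal/mol is 2.0 kcal/mol, and the calculation in the conductor-like model of acetonitrile has 1.8 kcal/mol, so that 0.2 kcal/mol lies between the two, inside the margin; with nothing added the gap would be 0.7 kcal/mol.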